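What sits at the reacting atoms? The reaction as drawn is `CO[C:8](C)=[C:9]=O.FC(F)(F)c1ccc([CH:1]=[O:2])cc1>>CO[C@:8]1(C)[C:9](=O)[O:2][C@H:1]1c1ccc(C(F)(F)F)cc1`.

As drawn, from left to right, this step is a [2+2] cycloaddition of a ketene with a carbonyl compound to a beta-lactone.

What does the left side hold? The ketene `CO[C:8](C)=[C:9]=O` has C8 and C9 joined by a double bond. C8 carries a methoxy group and a methyl group, and C9 is double-bonded to an oxygen atom that bears no label. The aldehyde `[O:2]=[CH:1]c1ccc(C(F)(F)F)cc1` has C1 and O2 joined by a double bond. C1 carries one hydrogen and a phenyl ring, and that ring bears a trifluoromethyl group para to C1.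

What does the right side hold? The product `CO[C@:8]1(C)[C:9](=O)[O:2][C@H:1]1c1ccc(C(F)(F)F)cc1` holds a four-membered ring. That ring runs from C8 to C9, from C9 to O2, from O2 to C1 and from C1 back to C8. C9 is the carbonyl carbon of the ring, and the oxygen atom without a label is its carbonyl oxygen. The drawing gives C8 and C1 each a defined configuration.

Which bonds are new, and which change? C8-C1 is a new bond, and C9-O2 is a new bond. C8-C9 drops to a single bond, and C1-O2 drops to a single bond.

Both levels are run on one set of geometries, from B3LYP-D3(BJ)/def2-SVP; reaction energies are differences between the separate, relaxed molecules of the two sides; all energies are electronic energies in the gas phase.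

At B3LYP-D3(BJ)/def2-SVP this step's reaction energy is -39.7 kcal/mol; at B3LYP-D3(BJ)/def2-TZVP it is -33.8 kcal/mol: a shift of +5.9 kcal/mol.

For this class (383 counted steps), the shift has its median at +6.3 kcal/mol; +5.4 kcal/mol to +7.4 kcal/mol holds eight of ten; among those counted, this step lies inside that span.

For a further step in this class, the estimate of the reaction energy at B3LYP-D3(BJ)/def2-TZVP is the value at B3LYP-D3(BJ)/def2-SVP plus 6.3 kcal/mol; the margin is 1.1 kcal/mol, that span's farthest reach from its median; that margin is on the change of level alone.

On this step: -39.7 kcal/mol plus 6.3 kcal/mol gives -33.4 kcal/mol, against -33.8 kcal/mol at B3LYP-D3(BJ)/def2-TZVP; the difference, 0.4 kcal/mol, is inside the margin. This step's reaction energy is better taken from ωB97M-V/def2-TZVP, which on the same geometries gives -42.4 kcal/mol.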